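`C=C1[CH-:3][C@@H:9](O)[N+:1]1=C`

The bond that has to break is C9-N1. It closes a four-membered ring, and once it is gone the ring is open. Next to it, C9-C3 rises to a double bond, and the formal charges drawn on C3 and N1 disappear. The hydroxy member reads `C=C1[CH-:3][C@@H:9](O)[N+:1]1=C>>C=C(/[CH:3]=[CH:9]/O)[N:1]=C` and the amino member reads `C=C1[CH-:3][C@@H:9](N)[N+:1]1=C>>C=C(/[CH:3]=[CH:9]/N)[N:1]=C`.

The two reactions differ in one group and in nothing else. In `C=C1[CH-:3][C@@H:9](O)[N+:1]1=C` C9 carries a hydroxy group, in `C=C1[CH-:3][C@@H:9](N)[N+:1]1=C` an amino group. The varied group therefore sits directly on a reacting atom. C9 gives up its bond to N1 and takes part in the new double bond to C3. The carbon skeleton, the two methylene ends and the ring nitrogen stay as they are.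

What is open can be put as questions. How high is the barrier to ring opening in each case? What does the swap on C9 do to it? What charge sits on C9 at the transition state, and what charge on N1, the atom that leaves it? Where along the path does the transition state lie? Where does each step end in energy?

A word on conventions comes before any energy: barriers are counted from the minimum at the reactant end of the path; unless something else is named they are given in electronic energy, in the gas phase, at ωB97M-V/def2-TZVP//B3LYP-D3(BJ)/def2-SVP. For the barrier, the calculation finds that going from the amino member to the hydroxy member raises the barrier in electronic energy above the minimum at the reactant end of the path at ωB97M-V/def2-TZVP//B3LYP-D3(BJ)/def2-SVP in the gas phase by 3.4 kcal/mol, from 1.7 kcal/mol to 5.1 kcal/mol.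

Now each transition state in turn. The group stands on C9. The atom to ask about at the start is C9 itself, one end of the breaking bond. For what follows, by bond order is meant the Wiberg bond order in the IAO basis, by charge the IAO charge, at B3LYP-D3(BJ)/def2-SVP. At the carbon end of that bond, the charge on C9 at the transition state of the hydroxy member, 0.21 e, is more positive than that at the transition state of the amino member, 0.13 e. The other end of C9-N1 is the ring nitrogen, which is drawn with a positive formal charge in both reactants. At that atom, the charge on N1 at the transition state of the amino member, -0.05 e, and that at the transition state of the hydroxy member, -0.06 e, are about the same.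

How far along the path does the saddle point lie? In the computed profiles, the transition state is early in both members.

Next, the end of the step. The products are the open-chain compounds `C=NC(=C)/C=C/O` and `C=NC(=C)/C=C/N`, each with the varied group on the end of the new double bond. As for the energy between the two ends, the reaction energy in electronic energy between the minima at the two ends of the path at ωB97M-V/def2-TZVP//B3LYP-D3(BJ)/def2-SVP in the gas phase for the amino member, -53.6 kcal/mol, is lower than that for the hydroxy member, -51.4 kcal/mol.

One more look is possible, at the method used for the geometries themselves. There the optimised structures give a barrier for the hydroxy member of 4.4 kcal/mol in electronic energy above the minimum at the reactant end of the path at B3LYP-D3(BJ)/def2-SVP in the gas phase. The same treatment yields a barrier for the amino member of 1.1 kcal/mol in electronic energy above the minimum at the reactant end of the path at B3LYP-D3(BJ)/def2-SVP in the gas phase.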